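The forecaster thought at once of a ring of shifting bonds. In the reactant `[H]/N=[CH:6]/[N:1](CCC[NH2:7])[CH3:3]` the carbon C6 sits on the tertiary nitrogen N1, which also carries the methyl carbon C3, and a chain of three methylene groups links N1 to the primary amine nitrogen N7. On the way to `[H]/N=[CH:6]/[NH:7]CCC[N:1]=[CH2:3]` and `[H][H]` the bond N1-C6 breaks and the bond N7-C6 forms. The bonds C3-H3 and N7-H7 break, and H7-H3 forms. The atoms N1, C3, H3, H7, N7 and C6 make up the six-membered ring of reacting atoms.

How costly would such a step be? The forecaster reasoned that the two hydrogens would have to come within bonding distance while their parent bonds were still largely intact. It reasoned that the emerging dihydrogen would find poor support from the developing imine. The forecaster argued that pulling C6 away from N1 would sacrifice the delocalisation across the nitrogen-carbon-nitrogen unit. It thought that nothing in the structure would compensate, since the methyl carbon was mistakenly taken to lack any activation (its C-H bonds are somewhat activated by the adjacent nitrogen N1) and no charge separation would be relieved. A very high barrier was therefore expected.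

What would the saddle point look like? The forecaster pictured the bond from C3 to H3 as substantially stretched. The bond from N1 to C6 was expected to be largely broken but still interacting. The forecaster judged that forming and breaking would be roughly midway and that the products would not lie strongly below the reactant. It concluded that the transition state should be central.

Now the geometry. At the start the optimised structure has C3-H3 at 1.10 Å at the reactant end of the path and N1-C6 at 1.36 Å. The methyl hydrogen is the one to ask about at the saddle point, where the calculation finds C3-H3 at 1.48 Å at the transition state. The forecast of 1.40 Å for C3-H3 is 0.08 Å shorter than the calculated value and counts as a hit.

The migrating carbon comes next. The computed saddle point shows N1-C6 at 2.48 Å, with N7-C6 at 1.46 Å. On that separation, the forecast of 1.95 Å for N1-C6 is 0.53 Å shorter than the calculated value.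

The two hydrogens remain. In the same structure stand H7-H3 at 1.14 Å and N7-H7 at 1.18 Å.

How does the path run? A convention is needed for this question: by bond order is meant the Wiberg bond order in the IAO basis, by charge the IAO charge, at B3LYP-D3(BJ)/def2-SVP. On the course of the reaction, the path runs in two stages through a single transition state, with no minimum between them. As for the sequence, along the path N1-C6 lags behind N7-C6, and along the path N1-C6 changes before C3-H3. For the hydrogens, along the path C3-H3 and H7-H3 change together, and along the path C3-H3 and N7-H7 change together.

How far has each bond come at the saddle point? For the carbon transfer, N1-C6 has covered 89% of the way to its product bond order at the transition state, and N7-C6 has covered 78% of the way to its product bond order. For the loss of dihydrogen, C3-H3 has covered 50% of the way to its product bond order; N7-H7 has covered 38% of the way to its product bond order, and H7-H3 has covered 28% of the way to its product bond order. Over the whole set, on average the several forming and breaking bonds stand at 57% of their change in bond order. Regarding the place of the saddle point on the path: the blind forecast that the transition state would be central holds: the saddle point is central.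

What of the energies? Their convention comes with them: barriers are counted from the minimum at the reactant end of the path; unless something else is named they are given in electronic energy, in the gas phase, at ωB97M-V/def2-TZVP//B3LYP-D3(BJ)/def2-SVP. Between the two ends the calculation gives a 31.2 kcal/mol reaction energy in electronic energy between the minima at the two ends of the path at ωB97M-V/def2-TZVP//B3LYP-D3(BJ)/def2-SVP in the gas phase. The climb to the saddle point comes out as a barrier of 86.8 kcal/mol in electronic energy above the minimum at the reactant end of the path at ωB97M-V/def2-TZVP//B3LYP-D3(BJ)/def2-SVP in the gas phase. The blind forecast of 85.0 kcal/mol for the barrier in electronic energy above the minimum at the reactant end of the path at ωB97M-V/def2-TZVP//B3LYP-D3(BJ)/def2-SVP in the gas phase lies 1.8 kcal/mol under the calculated value and counts as a hit.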